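Question: what is the barrier of the step `CCC[C:8](=[C:10]=[O:9])[C:3](C)=[O:6].C[CH:7]=[O:1]>>CCC[C:8]1=[C:3](C)[O:6][C@H:7](C)[O:1][C:10]1=[O:9]`, and on what does its number depend?

C8 carries a propyl group and is bonded to C3 and C10. C3 bears a methyl group and the carbonyl oxygen O6. C10 is the central ketene carbon and bears O9. C7 is the aldehyde carbon, with a methyl group and O1. The two new bonds are O6-C7 and C10-O1. C3-C8 rises to a double bond, while O6-C3, C8-C10 and C7-O1 drop to a single bond. The step drawn here, read from left to right, is a [4+2] cycloaddition of an alpha-oxoketene with a carbonyl compound to a 1,3-dioxin-4-one.

One would expect the ketene to be a reactive, electron-poor cumulene and the aldehyde a small polarized partner. The forecaster reasoned that this pairing should keep the barrier down. The propyl chain and the two methyl groups should change the electronics only mildly. For the reaction energy, the forecaster reasoned that two weak pi bonds would be traded for two strong carbon-oxygen single bonds. The forecaster expected the loss of the aldehyde pi bond to be costly, but the net step should still be clearly downhill.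

Unless something else is named, an energy here is an electronic energy at ωB97M-V/def2-TZVP on geometries from B3LYP-D3(BJ)/def2-SVP in the gas phase, and a barrier is counted from the separated molecules. The calculation finds a 7.8 kcal/mol barrier in electronic energy above the separated molecules at ωB97M-V/def2-TZVP//B3LYP-D3(BJ)/def2-SVP in the gas phase. As to that height, the blind forecast of 12.0 kcal/mol for the barrier in electronic energy above the separated molecules at ωB97M-V/def2-TZVP//B3LYP-D3(BJ)/def2-SVP in the gas phase came out 4.2 kcal/mol too high.

The answer now depends on the kind of energy. Zero-point energy comes next, with a 9.8 kcal/mol barrier in electronic energy with zero-point energy above the separated molecules at ωB97M-V/def2-TZVP//B3LYP-D3(BJ)/def2-SVP in the gas phase. The ladder continues with an 8.8 kcal/mol barrier in enthalpy above the separated molecules at ωB97M-V/def2-TZVP//B3LYP-D3(BJ)/def2-SVP in the gas phase. Its next rung is a 23.4 kcal/mol barrier in free energy (harmonic, 1 atm) above the separated molecules at ωB97M-V/def2-TZVP//B3LYP-D3(BJ)/def2-SVP in the gas phase. A separate treatment of the low modes yields a 23.2 kcal/mol barrier in free energy (low modes after Grimme, 1 atm) above the separated molecules at ωB97M-V/def2-TZVP//B3LYP-D3(BJ)/def2-SVP in the gas phase. The standard state of a free energy for dissolved molecules is the fixed concentration that every species is taken to have. With that reference the harmonic treatment gives a 21.5 kcal/mol barrier in free energy (harmonic, 1 M) above the separated molecules at ωB97M-V/def2-TZVP//B3LYP-D3(BJ)/def2-SVP in the gas phase, and the low-mode treatment gives a 21.3 kcal/mol barrier in free energy (low modes after Grimme, 1 M) above the separated molecules at ωB97M-V/def2-TZVP//B3LYP-D3(BJ)/def2-SVP in the gas phase.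

The answer depends as well on the starting point of the count, which may be the complex of the two partners. Counting from there gives a 12.4 kcal/mol barrier in electronic energy above the complex of the two partners at ωB97M-V/def2-TZVP//B3LYP-D3(BJ)/def2-SVP in the gas phase. The same zero yields a 16.0 kcal/mol barrier in free energy (harmonic, 1 atm) above the complex of the two partners at ωB97M-V/def2-TZVP//B3LYP-D3(BJ)/def2-SVP in the gas phase. The low-mode treatment brings a 15.1 kcal/mol barrier in free energy (low modes after Grimme, 1 atm) above the complex of the two partners at ωB97M-V/def2-TZVP//B3LYP-D3(BJ)/def2-SVP in the gas phase. The gap between the two zeros has a figure of its own. Counted from the complex of the two partners the barrier in electronic energy at B3LYP-D3(BJ)/def2-SVP in the gas phase is 6.1 kcal/mol higher than counted from the separated molecules. The depth of the complex is no sharp number here: in a double-zeta basis close partners borrow each other's basis functions, and that lowers both the complex and the transition state by a few kcal/mol against the separated molecules.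

The last point is where the step leads. The step ends with a reaction energy of -33.3 kcal/mol in electronic energy between the separate, relaxed molecules of the two sides at ωB97M-V/def2-TZVP//B3LYP-D3(BJ)/def2-SVP in the gas phase. The blind forecast of -25.0 kcal/mol for the reaction energy in electronic energy between the separate, relaxed molecules of the two sides at ωB97M-V/def2-TZVP//B3LYP-D3(BJ)/def2-SVP in the gas phase came out 8.3 kcal/mol too high. The path closes on a reaction energy of -26.6 kcal/mol in electronic energy between the minima at the two ends of the path at ωB97M-V/def2-TZVP//B3LYP-D3(BJ)/def2-SVP in the gas phase. The same path also has a reaction energy of -26.2 kcal/mol in electronic energy between the minima at the two ends of the path at B3LYP-D3(BJ)/def2-SVP in the gas phase.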